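`C[C:7](C)=[O+:8][O-:3].FC(F)(F)c1cccc(C[OH:4])c1>>C[C:7](C)([O:8][OH:3])[O:4]Cc1cccc(C(F)(F)F)c1`

`C[C:7](C)=[O+:8][O-:3].Fc1c(F)c(F)c(C[OH:4])c(F)c1F>>C[C:7](C)([O:8][OH:3])[O:4]Cc1c(F)c(F)c(F)c(F)c1F`

Taken from left to right as drawn, the one reaction is an addition of the O-H bond of a single water or alcohol molecule across a carbonyl oxide, computed in the gas phase and so is the other.

One change separates the two: the aryl group of the alcohol. The 3-(trifluoromethyl)phenyl member has a benzene ring with a trifluoromethyl group meta to the methylene carbon; the pentafluorophenyl member has a fluorine on each of the five other ring carbons.

Left-hand side, both members: two molecules. One is the carbonyl oxide: C7 carries two methyl groups and a double bond to O8, and O8, formally positive, carries O3, formally negative. The other is the alcohol: O4 carries H4 and the methylene carbon, and that carbon carries the ring.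

Right-hand side, both members: a single molecule with no formal charges. C7 has four single bonds, to the two methyl carbons, to O8 and to O4, and the chain from C7 through O8 ends in O3 with the former H4 on it.

New on the right: C7-O4 and O3-H4. Gone: O4-H4. C7-O8 drops to a single bond.

Position of the changed group: on both sides the methylene carbon stands between the ring and O4, so the group is neither on nor next to an atom whose bonds change. It is further off, and the ring's fluorines and trifluoromethyl group lie beyond that.

Right-hand side less left-hand side, taken between the separate, relaxed molecules of the two sides: that is either member's reaction energy; what is compared throughout is the electronic reaction energy at B3LYP-D3(BJ)/def2-SVP; structures are not part of the comparison: reactants and products are the gas-phase ones in both media; reaction energies are ranked with their signs, the more negative being the lower, and not ranked at 1.0 kcal/mol or less apart.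

In the gas phase the 3-(trifluoromethyl)phenyl member shows a reaction energy of -43.9 kcal/mol, the pentafluorophenyl member one of -45.0 kcal/mol; the two differ by 1.1 kcal/mol, with the pentafluorophenyl member the lower.

The 3-(trifluoromethyl)phenyl member has a reaction energy of -39.7 kcal/mol in a conductor-like polarizable continuum model of toluene, the pentafluorophenyl member one of -40.9 kcal/mol; the two differ by 1.2 kcal/mol, with the pentafluorophenyl member the lower.

Subtracting the 3-(trifluoromethyl)phenyl member's reaction energy from the pentafluorophenyl member's gives the energy of a formal exchange: the pentafluorophenyl member's reaction forwards, the 3-(trifluoromethyl)phenyl member's backwards.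

The 3-(trifluoromethyl)phenyl member's reaction energy shifts by +4.2 kcal/mol between the gas phase and the conductor-like model of toluene; the pentafluorophenyl member's shifts by +4.1 kcal/mol: the difference goes from -1.1 kcal/mol to -1.2 kcal/mol, a change of 0.1 kcal/mol.

In this class, where 132 pairs of 95 reactions are counted, signs aside, the median is 3.6 kcal/mol for a reaction energy's shift and 0.3 kcal/mol for a difference's change, and 0.7 kcal/mol bounds the change in eight pairs out of ten; 87 pairs can be ranked in the gas phase, and in the conductor-like model of toluene the ranking is unchanged in 81, reversed in none and lost, as too close, in 6; this pair was itself counted.

For one more pair from the class, carry the difference in the gas phase over unchanged; eight times out of ten the difference in the conductor-like model of toluene lies within 0.7 kcal/mol of that; in 81 of the 87 ranked pairs the lower member stays the same; one reaction energy alone shifts by 3.6 kcal/mol in the median, at least double the 0.3 kcal/mol of a difference; whether the continuum model is right in itself, these counts do not say.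

Carried over unchanged, this pair's difference would be off by 0.1 kcal/mol, within the 0.7 kcal/mol allowed; the ranking is the same both times: the pentafluorophenyl member lies lower in the gas phase and in the conductor-like model of toluene.

How often such an estimate holds was counted on some computed cases of the class; for further cases it may hold less often.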